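The forecaster had the drawn structures of the two reactants and of the product, the list of bonds that change, and the name of the method. It had no geometry, no energy and no bond order from any calculation.

What do the structures show? Partner A is `[CH2:4]=[O+:3][O-:8]`, which bears O3, C4 and O8, and partner B is `C=[C:9]=[O:5]`, which bears O5 and C9. In the labelled form the step is `[O+:3]([O-:8])=[CH2:4].C=[C:9]=[O:5]>>C=[C:9]1[O:8][O:3][CH2:4][O:5]1`. Two new bonds appear in the drawing, C4-O5 forms and O8-C9 forms. The product `C=[C:9]1[O:5][CH2:4][O:3][O:8]1` is a ring of five atoms, two carbons and three oxygens, with a methylene group standing outside the ring on C9. That methylene carbon is joined to C9 on both sides of the arrow.

How did the forecaster reason toward a barrier? The forecaster thought of partner A as a high-energy and strongly polarised species. It reasoned that such a species would add to a carbon-oxygen double bond with great ease once the two molecules sit in a complex. The forecaster judged the double bond of partner B to be the less polarisable kind of carbonyl, so it expected a real climb above the complex.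

How did it reason toward the two lengths? The forecaster pictured O8 as the nucleophilic end of partner A and C9 as the electrophilic hub of partner B. It reasoned that this pairing would carry the step, so that the O8-C9 contact should be the tighter one at the saddle point. The forecaster thought O5 only weakly nucleophilic, and it expected the C4-O5 contact to stay wider.

Where on the path would the saddle point lie? The forecaster argued that an easy ring closure with a large release of energy should have a saddle point close to the reactants.

Now the optimised saddle point, in which the reacting atoms form a ring of five atoms. For the contact between the terminal oxygen of partner A and the central carbon of partner B the geometry has an O8-C9 distance of 2.03 Å at the transition state. On this distance, the forecast of 1.95 Å for O8-C9 is 0.08 Å shorter than the calculated value and counts as a hit.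

The other contact comes next, and the optimised structure shows a C4-O5 distance of 2.41 Å. The forecast of 2.30 Å for C4-O5 is 0.11 Å shorter than the calculated value and counts as a hit.

How high is the climb? One convention is needed beforehand: what follows is electronic energy at ωB97M-V/def2-TZVP on geometries from B3LYP-D3(BJ)/def2-SVP in the gas phase wherever nothing else is named, with each barrier counted from the complex of the two partners. The calculation finds a 1.3 kcal/mol barrier in electronic energy above the complex of the two partners at ωB97M-V/def2-TZVP//B3LYP-D3(BJ)/def2-SVP in the gas phase. As for the height, the blind forecast of 6.0 kcal/mol for the barrier in electronic energy above the complex of the two partners at ωB97M-V/def2-TZVP//B3LYP-D3(BJ)/def2-SVP in the gas phase lies 4.7 kcal/mol over the calculated value. Beyond the saddle point the path ends in the ring, with a reaction energy in electronic energy between the minima at the two ends of the path at ωB97M-V/def2-TZVP//B3LYP-D3(BJ)/def2-SVP in the gas phase that comes to -49.7 kcal/mol.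

How far have the bonds come at the top? A word on the measure: the bond orders are of Wiberg's kind, in the IAO basis, at B3LYP-D3(BJ)/def2-SVP. By that measure O8-C9 has covered 24% of the way to its product bond order at the transition state, and C4-O5 has covered 10% of the way to its product bond order. On average the two forming bonds stand at 17% of their change in bond order. Concerning the place of the saddle point on the path, the blind forecast that the transition state would be early holds: this is an early transition state.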